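`N[c:8]1[n:2][n:6][o:1][n:5]1`

Five atoms carry every change in this step: O1, N5, C8, N2 and N6, which at the saddle point form a ring of five reacting atoms. The reactant `N[c:8]1[n:2][n:6][o:1][n:5]1` holds them joined in that sequence, with N6 bonded back to O1 and an amino group on C8. What has to happen for `N[C:8]#[N+:5][O-:1]` and `[N:6]#[N:2]` to come out of it? Two bonds are given up. C8-N2 breaks, and O1-N6 breaks. That frees N6 and N2 as one fragment, in which N6-N2 is drawn as a triple bond, and leaves O1, N5 and C8 as a chain that still bears the amino group, with C8-N5 also drawn as a triple bond, a formal positive charge on N5 and a formal negative charge on O1.

So much can be read from the drawings. What they leave open is the height of the climb, and a sceptic asks a further thing at once: a height according to which level? The saddle point and the minima on both sides were optimised at B3LYP-D3(BJ)/def2-SVP, and the two remaining levels are single points on those geometries. Before any energy is quoted the convention has to be fixed: energies are given in electronic energy at B3LYP-D3(BJ)/def2-SVP in the gas phase, unless something else is named, and a barrier is counted from the minimum at the reactant end of the path.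

How does the barrier respond when the level is exchanged? Take the levels one after another. The calculation gives that, in electronic energy in the gas phase, the change from B3LYP-D3(BJ)/def2-SVP to M06-2X/def2-TZVP//B3LYP-D3(BJ)/def2-SVP raises the barrier, counted from the minimum at the reactant end of the path, by 7.9 kcal/mol. And the third level? Here the calculation gives that, in electronic energy in the gas phase, the change from B3LYP-D3(BJ)/def2-SVP to ωB97M-V/def2-TZVP//B3LYP-D3(BJ)/def2-SVP raises the barrier, counted from the minimum at the reactant end of the path, by 8.7 kcal/mol.

Which heights stand behind these two shifts? According to the calculations, the barrier in electronic energy above the minimum at the reactant end of the path in the gas phase, always with the saddle point and the minima on both sides as optimised at B3LYP-D3(BJ)/def2-SVP, comes to 13.3 kcal/mol at B3LYP-D3(BJ)/def2-SVP, 21.2 kcal/mol at M06-2X/def2-TZVP and 22.0 kcal/mol at ωB97M-V/def2-TZVP.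

The last thing to know is where the path ends relative to its start, level by level. At the geometry's own level the calculation gives a reaction energy in electronic energy between the minima at the two ends of the path at B3LYP-D3(BJ)/def2-SVP in the gas phase that comes to -7.1 kcal/mol. Next the calculation gives a reaction energy in electronic energy between the minima at the two ends of the path at M06-2X/def2-TZVP//B3LYP-D3(BJ)/def2-SVP in the gas phase that comes to -9.8 kcal/mol. Finally the calculation gives a reaction energy in electronic energy between the minima at the two ends of the path at ωB97M-V/def2-TZVP//B3LYP-D3(BJ)/def2-SVP in the gas phase that comes to -4.3 kcal/mol.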